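The question is how high the barrier of the step `c1(ccc(OC)cc1)C(=O)c1c(n([c:6](n1)[O-:3])C)C.[CH3:8][Cl:4]>>c1(OC)ccc(cc1)C(c1n[c:6]([O:3][CH3:8])n(c1C)C)=O.[Cl-:4]` is, and how long O3-C8 and C8-Cl4 are at its transition state.

The forecaster could see the structures and the bonds that change, and it could see no number of the calculation. The change drawn is a displacement of halide from an alkyl halide by an aryloxide. As drawn, O3-C8 forms, C8-Cl4 breaks, and the formal negative charge of the substrate sits on O3. The substrate also carries a ketone group on its ring, and that ketone bears a methoxy-substituted aryl ring.

The forecaster pictured a backside attack of O3 on C8 in a single step. It reasoned that the oxygen was far from a naked alkoxide. The forecaster thought that the charge on O3 was shared through C6 with the ring nitrogens. It thought that the ketone group drew further density from the oxygen. The forecaster assumed that the distant methoxy group offset this slightly. The forecaster concluded that O3 was a stabilised, weakly basic nucleophile. It expected the oxygen to give up much of its delocalisation at the transition state. The forecaster reasoned that forming the ether would help somewhat. The barrier should then be higher than for strongly basic anions. A weak nucleophile and a modest driving force should give a somewhat late transition state. The forecaster expected C8-Cl4 to be stretched there. It expected O3-C8 to stand well beyond its length in the product.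

Structures and energies were obtained with OrbMol v2, a neural network potential. Gas-phase free energy (298 K, 1 atm, low modes treated after Grimme) is meant, measured from the complex of both partners, unless said otherwise.

First, the height. The calculation yields a 19.2 kcal/mol barrier, and the blind guess of 19.0 kcal/mol for the barrier came out 0.2 kcal/mol too low. The barrier belongs to a single starting conformer.

How far have the bonds changed at the transition state? GFN2-xTB provided both the charges and the Wiberg bond orders. The saddle point shows an O3-C8 bond order of 0.38 at the saddle, a C8-Cl4 bond order of 0.47 and a C6-O3 bond order of 1.29. Its geometry around C8 has an angle O3-C8-Cl4 of 178° at the saddle. The substrate has given up charge at the transition state, and the chloromethane has taken up charge at the saddle point.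

Now the breaking bond. The optimised structures have C8-Cl4 measuring 1.81 Å at the path's start and C8-Cl4 measuring 2.28 Å at the saddle. The guess of 2.17 Å for C8-Cl4 ended up 0.11 Å too short.

The forming bond remains. The computed structures hold O3-C8 measuring 1.44 Å at the path's end and O3-C8 measuring 1.97 Å at the saddle. The guess of 1.96 Å for O3-C8 turned out 0.01 Å too short. The potential was built to copy ωB97M-V/def2-TZVPD.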